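`COC(=O)O[C:9]1=[CH:2][CH:6]=[CH:3][C@@H:4]1[SiH:5](C)C`

How does the silicon get from C4 to C3 on this ring, and how high is the climb?

Let us begin with the drawing: `COC(=O)O[C:9]1=[CH:2][CH:6]=[CH:3][C@@H:4]1[SiH:5](C)C>>COC(=O)O[C:9]1=[CH:4][C@@H:3]([SiH:5](C)C)[CH:6]=[CH:2]1`. The ring has five carbons. C4 is the one saturated ring carbon, and it carries a hydrogen and the dimethylsilyl group, whose silicon is Si5. One neighbour of C4 is C9, which bears the carbonate ester group through an oxygen. The other neighbour is C3, which bears only a hydrogen. As drawn, the double bonds of the reactant are C9-C2 and C6-C3. Across the arrow, Si5-C4 breaks and Si5-C3 forms. C4-C9 and C6-C2 each rise to a double bond, while C3-C6 and C2-C9 each drop to a single bond. The saturated carbon of the new ring is C3.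

As drawn, from left to right, this step is a [1,5]-sigmatropic shift of a silyl group around a cyclopentadiene ring.

Now think through what a forecaster reasoned from these structures alone. The forecaster expected silicon to bridge C4 and C3 almost symmetrically. It judged reactant and product essentially degenerate apart from the remote ester, and it reasoned that the old bond would lengthen as the new one formed to a similar degree. The two silicon-carbon bonds should therefore change in concert, with the transition state placed centrally. The path should run in a single concerted stage with no intermediate. The forecaster thought silicon's long polarizable bonds to carbon would make the bridging arrangement cheap, and it guessed a figure for the barrier on that ground.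

Now we turn to the calculation. What follows is electronic energy at B3LYP-D3(BJ)/def2-SVP in the gas phase wherever nothing else is named, with each barrier counted from the minimum at the reactant end of the path. Bond orders are Wiberg bond orders in the IAO basis.

Look first at Si5 and its two ring carbons: 1% into the stretch of the path in which the bonds change, the electronic energy at B3LYP-D3(BJ)/def2-SVP in the gas phase stands at 5.2 kcal/mol above the minimum at the reactant end of the path; Si5-C3 is 2.63 Å long (bond order 0.06), Si5-C4 is 1.97 Å long (0.73).

Where does the transition state lie? The transition state comes at 49% of the stretch of the path in which the bonds change. The blind forecast that the transition state would be central holds: judged by how far the bond changes have come, the transition state is central.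

How high is the climb to it? The calculation finds a barrier in electronic energy above the minimum at the reactant end of the path at B3LYP-D3(BJ)/def2-SVP in the gas phase that comes to 14.4 kcal/mol. Beside it stands a barrier in electronic energy above the minimum at the reactant end of the path at ωB97M-V/def2-TZVP//B3LYP-D3(BJ)/def2-SVP in the gas phase that comes to 13.5 kcal/mol. On the first of these two figures, the blind forecast of 14.0 kcal/mol for the barrier in electronic energy above the minimum at the reactant end of the path at B3LYP-D3(BJ)/def2-SVP in the gas phase came out 0.4 kcal/mol too low, which counts as a hit.

Do Si5-C4 and Si5-C3 change together or one after the other? The blind forecast that the two bonds would change together along the path holds: along the path Si5-C4 and Si5-C3 change together. Si5-C4 is half changed at 49% of the stretch of the path in which the bonds change, and Si5-C3 is half changed at 51% of that stretch. The shape of the path: the blind forecast that the path would run in one stage holds: along the path the bonds change in one stage.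

On the other side of the saddle, the bonds to look at are again Si5-C3 and Si5-C4: 77% into the stretch of the path in which the bonds change, the electronic energy at B3LYP-D3(BJ)/def2-SVP in the gas phase stands at 8.0 kcal/mol above the minimum at the reactant end of the path; Si5-C3 is 2.02 Å long (bond order 0.66), Si5-C4 is 2.44 Å long (0.12).

At 77% of that stretch the path is not yet at its end: the energy there lies 7.6 kcal/mol above the minimum at the product end of the path. Between the two ends, the calculation gives a reaction energy in electronic energy between the minima at the two ends of the path at B3LYP-D3(BJ)/def2-SVP in the gas phase that comes to 0.4 kcal/mol.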